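`[CH3:5][OH:8].CC(C)C[N:1]=[C:9](C)C`

The bonds H5-C9, H8-N1, H5-C5 and O8-H8 are the ones to make and break in `[CH3:5][OH:8].CC(C)C[N:1]=[C:9](C)C>>[CH2:5]=[O:8].CC(C)C[NH:1][CH:9](C)C`. As drawn, from left to right, this step is an uncatalysed transfer of two hydrogens from an alcohol to an imine. On the left stand methanol, `[CH3:5][OH:8]`, and an imine, `C[C:9](C)=[N:1]CC(C)C`. In methanol, C5 carries three hydrogens, H5 among them, and is joined by a single bond to O8, which carries H8. In the imine, N1 is double-bonded to C9; C9 carries two methyl groups, and N1 carries an isobutyl group. Neither C9 nor N1 carries a hydrogen on the left, and each carries one on the right. The right side holds formaldehyde, `[CH2:5]=[O:8]`, and an amine, `CC(C)C[NH:1][CH:9](C)C`. H5-C5 breaks and H5-C9 forms: H5 passes from C5 to C9. O8-H8 breaks and H8-N1 forms: H8 passes from O8 to N1. C5-O8 rises to a double bond, and in formaldehyde C5 carries two hydrogens while O8 carries none. C9-N1 drops to a single bond, and in the amine N1 stands between C9, the isobutyl group and H8. No atom on either side carries a formal charge. Only the level of the energy changes: the geometries are those of B3LYP-D3(BJ)/def2-SVP; reaction energies are differences between the separate, relaxed molecules of the two sides; the comparison is of electronic energies in the gas phase. For this step the calculation gives a reaction energy of 0.7 kcal/mol at B3LYP-D3(BJ)/def2-SVP and of 3.2 kcal/mol at B3LYP-D3(BJ)/def2-TZVP; the shift is +2.5 kcal/mol. Among the 168 steps counted for this class, the median shift is +2.1 kcal/mol and eight of ten fall between +1.2 kcal/mol and +3.2 kcal/mol; this step is among those counted and lies inside that span. For a further step in this class, add 2.1 kcal/mol to its reaction energy at B3LYP-D3(BJ)/def2-SVP to estimate the one at B3LYP-D3(BJ)/def2-TZVP, with a margin of 1.1 kcal/mol, that span's farthest reach from its median; that margin is on the change of level alone. For this step the rule yields 0.7 kcal/mol plus 2.1 kcal/mol, that is 2.8 kcal/mol, where B3LYP-D3(BJ)/def2-TZVP gives 3.2 kcal/mol; 0.4 kcal/mol apart, inside the margin.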